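`CC[C:6]#[N+:4][N-:9]C.COC[C:2]#[CH:5]`

The question is what happens to the barrier and the transition state of this ring closure when the methoxymethyl group on C2 gives way to a cyclopropyl group. The methoxymethyl member is drawn as `CC[C:6]#[N+:4][N-:9]C.COC[C:2]#[CH:5]>>CC[c:6]1[n:4][n:9](C)[cH:5][c:2]1COC`. In `CC[C:6]#[N+:4][N-:9]C`, C6 carries an ethyl group and N9 carries a methyl group, with N4 between them. In `[CH:5]#[C:2]COC`, C5 is the terminal carbon and carries hydrogen, while C2 carries the methoxymethyl group through its methylene end. The cyclopropyl member keeps `CC[C:6]#[N+:4][N-:9]C` and takes `[CH:5]#[C:2]C1CC1`, where C2 is bonded directly to a carbon of a three-membered ring. The change sits directly on an atom that gains a bond: C6-C2 forms at C2, and N9-C5 forms at the other carbon of the triple bond.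

From these structures the forecaster reasoned that the cyclopropyl ring would conjugate with the triple bond and would stabilise C2 as the new bond forms. The forecaster expected the branching of the ring at C2 to offset part of that gain. The forecaster reasoned that the oxygen of the methoxymethyl group would act through the bonds alone and would make the triple bond mildly electron-poor. It thought that this pull should suit an electron-rich partner and lower the barrier a little. It expected the unbranched methylene to offer less resistance at C2. The forecaster judged these effects to be small and opposed, and it expected the two barriers to land very close together, with the methoxymethyl member very slightly lower if anything.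

The level is ωB97M-V/def2-TZVP//B3LYP-D3(BJ)/def2-SVP in the gas phase, the energies are given in electronic energy and a barrier is counted from the separated molecules, unless something else is named. The blind forecast that the two barriers would come out about the same does not hold: the barrier in electronic energy above the separated molecules at ωB97M-V/def2-TZVP//B3LYP-D3(BJ)/def2-SVP in the gas phase for the methoxymethyl member, 5.0 kcal/mol, is lower than that for the cyclopropyl member, 8.4 kcal/mol. On the size of the difference, the blind forecast of 0.6 kcal/mol for the gap between the two barriers in electronic energy above the separated molecules at ωB97M-V/def2-TZVP//B3LYP-D3(BJ)/def2-SVP in the gas phase came out 2.8 kcal/mol too small. The barrier in electronic energy above the separated molecules at ωB97M-V/def2-TZVP//B3LYP-D3(BJ)/def2-SVP in the gas phase of the cyclopropyl member lies 3.4 kcal/mol above that of the methoxymethyl member.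

Next come the two transition states. The charges are IAO charges and the bond orders are of Wiberg's kind, in the IAO basis, at B3LYP-D3(BJ)/def2-SVP. The change stands on C2, and the bond to ask about is C6-C2, with N9-C5 beside it. C6-C2 and N9-C5 are about equally far along at the transition state of the methoxymethyl member, and C6-C2 and N9-C5 are about equally far along at the transition state of the cyclopropyl member. The transition state is early in both members. C2 itself comes next: the charge on C2 at the transition state of the cyclopropyl member, -0.06 e, is more positive than that at the transition state of the methoxymethyl member, -0.09 e. For the remaining atoms and the two forming bonds, the two members are about the same in the mean share of their change in bond order that the two forming bonds have made, the charge on C6, the charge on N9, the charge on C5 and the synchronicity, all at the transition state.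

The step ends in `CCc1nn(C)cc1COC` and in `CCc1nn(C)cc1C1CC1`, and the reaction energy in electronic energy between the separate, relaxed molecules of the two sides at ωB97M-V/def2-TZVP//B3LYP-D3(BJ)/def2-SVP in the gas phase for the methoxymethyl member, -114.6 kcal/mol, is lower than that for the cyclopropyl member, -111.6 kcal/mol. A second pair of barriers closes the answer: the barrier in electronic energy above the separated molecules at B3LYP-D3(BJ)/def2-SVP in the gas phase for the methoxymethyl member, 1.2 kcal/mol, is lower than that for the cyclopropyl member, 5.3 kcal/mol.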